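Both reactions start from the same diazo compound, `CC(=O)[CH:4]=[N+:5]=[N-:8]`, in which C4 carries the acetyl group and a hydrogen, and N5 links C4 to the terminal N8. Its partner is a terminal alkyne: `[CH:9]#[C:1]CC(=O)OCC` in the ethoxycarbonyl member and `[CH:9]#[C:1]Cc1cccnc1` in the 3-pyridyl member. C9 carries the hydrogen of the alkyne, and C1 carries a methylene group. The ethoxycarbonyl member is drawn as `CC(=O)[CH:4]=[N+:5]=[N-:8].CCOC(=O)C[C:1]#[CH:9]>>CCOC(=O)C[C:1]1=[CH:9][C@@H:4](C(C)=O)[N:5]=[N:8]1`. Two bonds form, C4-C9 and N8-C1, and they close a ring of five atoms. C4-N5 drops to a single bond, and C9-C1 ends as a double bond.

Where does the change sit? The ethoxycarbonyl or 3-pyridyl group stands on the methylene attached to C1. It therefore lies further off, on no atom that gains a bond and next to none.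

What should that do to the barrier? From the structures one would expect the methylene to insulate either group from the triple bond. The forecaster reasoned that the ester group should withdraw electron density from the alkyne more strongly than the pyridine ring. It thought the pyridine ring could offset this with a little dispersion stabilization. It judged both effects small. It concluded that the two barriers would come out about the same, with the ethoxycarbonyl member very slightly lower.

How high are the barriers? Unless the sentence names something else, read every energy as electronic energy at ωB97M-V/def2-TZVP on geometries from B3LYP-D3(BJ)/def2-SVP in the gas phase and every barrier as measured from the separated molecules. The blind forecast that the two barriers would come out about the same does not hold: the barrier in electronic energy above the separated molecules at ωB97M-V/def2-TZVP//B3LYP-D3(BJ)/def2-SVP in the gas phase for the 3-pyridyl member, 16.8 kcal/mol, is higher than that for the ethoxycarbonyl member, 15.4 kcal/mol. On the gap, the blind forecast of 0.7 kcal/mol for the gap between the two barriers in electronic energy above the separated molecules at ωB97M-V/def2-TZVP//B3LYP-D3(BJ)/def2-SVP in the gas phase came out 0.7 kcal/mol too small. From one member to the other, the barrier in electronic energy above the separated molecules at ωB97M-V/def2-TZVP//B3LYP-D3(BJ)/def2-SVP in the gas phase of the 3-pyridyl member lies 1.4 kcal/mol above that of the ethoxycarbonyl member.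

What happens at the transition state? The changed group stands one carbon away from C1. The next bond to ask about is N8-C1, and then C4-C9 at the other end of the alkyne. The bond orders are of Wiberg's kind, in the IAO basis, at B3LYP-D3(BJ)/def2-SVP. The two members are about the same in the C4-C9 distance, the N8-C1 distance, the mean share of their change in bond order that the two forming bonds have made and the synchronicity, all at the transition state. The transition state is early in both members.

Where does each step end? The closed ring comes next: the reaction energy in electronic energy between the separate, relaxed molecules of the two sides at ωB97M-V/def2-TZVP//B3LYP-D3(BJ)/def2-SVP in the gas phase for the 3-pyridyl member, -50.9 kcal/mol, is higher than that for the ethoxycarbonyl member, -52.3 kcal/mol.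

The pair of barriers can also be read at the level of the geometries: the barrier in electronic energy above the separated molecules at B3LYP-D3(BJ)/def2-SVP in the gas phase for the 3-pyridyl member, 13.0 kcal/mol, is higher than that for the ethoxycarbonyl member, 11.2 kcal/mol.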